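`[H]/N=C\[N+:5](C)([O-:7])[CH3:1]`

The reacting nitrogen N5 carries four groups as drawn: the methyl carbon C1, a second methyl group, the oxygen O7 and an imine carbon that bears one hydrogen and is double-bonded to a nitrogen with a hydrogen of its own. The reaction as drawn is `[H]/N=C\[N+:5](C)([O-:7])[CH3:1]>>[H]/N=C\[N:5](C)[O:7][CH3:1]`. In this step, as in every member of its class, a carbon-oxygen bond forms and a carbon-nitrogen bond breaks; the members are steps that start from one molecule, all from a public data set and recomputed here. In the steps of one class the same bonds change and the same ones share an atom; the members have at most 10 non-hydrogen atoms. The reactant is an amine oxide, a neutral molecule with formal charges on adjacent atoms: plus on N5, which has four bonds, and minus on O7, which is bonded to N5 alone. C1 bears three hydrogens, and its fourth bond is C1-N5. C1-N5 breaks and C1-O7 forms in the same step, and the two atoms that exchange C1, N5 and O7, are bonded to each other. The step is an isomerisation: reactant and product contain the same atoms, and one molecule gives one molecule. Neither structure as drawn contains a ring. New in the product is the C1-O7 bond: O7 now bears C1 as a methoxy group and has no formal charge, and N5, with three bonds, has none either. B3LYP-D3(BJ)/def2-SVP for energies, geometries and harmonic frequencies alike, an ideal gas at 298.15 K and 1 atm; in this class one molecule passes through the saddle point, and barriers count from the minimum at the reactant end of the path. The Gibbs free energy of activation is the electronic barrier plus the changes in zero-point energy and thermal enthalpy, plus the entropy term, which is minus the temperature times the change in entropy. This step's barrier goes from 54.6 kcal/mol in electronic energy to 52.7 kcal/mol in free energy: by -1.9 kcal/mol. Taken alone the entropy term amounts to -0.4 kcal/mol; with one molecule, translation is kept and rotation nearly so, and what changes is vibration. Four in five of 137 counted steps of the class show a correction from -3.4 kcal/mol to -0.6 kcal/mol, median -2.3 kcal/mol; this step's correction lies inside that range. For a further step of the class: its electronic barrier less 2.3 kcal/mol, margin 1.7 kcal/mol: enough in at least four of five counted steps. For this step the median correction gives 52.3 kcal/mol, the computed barrier 52.7 kcal/mol: a gap of 0.4 kcal/mol, inside the margin.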